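The one bond that has to be made in `C/[N:2]=[C:7](N)\[C:1](O)=[CH:4]/C>>C[N:2]1[C:7](N)=[C:1](O)[CH:4]1C` is C4-N2; the bonds C1-C4, C7-C1 and C7-N2 stay in place and change in order. What is called its class here: steps of two public data sets, computed anew, whose bonds form, break and change in order between the same elements and in the same pattern as this one's. The reactant is an open-chain azadiene, a neutral molecule with four heavy atoms in a row: N2, C7, C1 and C4. Double bonds stand at the two ends of this row, C7-N2 on one side and C1-C4 on the other, and the single bond C7-C1 links them. N2 is an imine nitrogen and carries a methyl group as its one substituent. C7 carries an amino group, and with N2 it makes up an amidine unit. C1 carries a hydroxyl group, which makes it the enol carbon of the C1-C4 double bond. C4, at the far end of the row, carries one hydrogen and a methyl group. The step joins the two ends of the row: C4-N2 forms between the imine nitrogen and the methyl-bearing alkene carbon. C1-C4 drops to a single bond, C7-N2 drops to a single bond, and C7-C1 rises to a double bond. Each substituent stays on its atom, and the molecule keeps its formula, so the step is an isomerisation. At the saddle point the reacting atoms form a ring of four atoms. The product is a four-membered azetine ring closed by the new C4-N2 bond, with N2 now a ring amine nitrogen, the amino and hydroxyl groups on the new C7-C1 double bond, and C4 a saturated carbon.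
Barriers from the minimum at the reactant end of the path, in electronic energy, in the gas phase, on geometries optimised at B3LYP-D3(BJ)/def2-SVP. 62.4 kcal/mol at B3LYP/def2-SVP, 62.6 kcal/mol at B3LYP-D3(BJ)/def2-SVP: this step's barrier moves by +0.2 kcal/mol between the two. Eight of ten of the 261 steps of its class computed alike show a move between -0.7 kcal/mol and +0.4 kcal/mol, with a median of -0.1 kcal/mol: this step lies inside that span. The class's median move, -0.1 kcal/mol, is small: what counts on a next step of this class computed alike is the allowance: the barrier at B3LYP/def2-SVP with the median added came within 0.6 kcal/mol of the barrier at B3LYP-D3(BJ)/def2-SVP in eight of ten or more of these steps. On this step itself 62.4 kcal/mol with the median added gives 62.3 kcal/mol, 0.3 kcal/mol from the 62.6 kcal/mol at B3LYP-D3(BJ)/def2-SVP: within that allowance; with nothing added the two barriers lie 0.2 kcal/mol apart; this step is itself among the 261 steps counted.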